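`C[c:1]1[cH:5][n:7][cH:3][n:2]1O`

Student: If a paper quotes a barrier for this ring contraction, how far does that number depend on the level that was used?

Let us begin with the bonds. C3-C5 forms and N2-C3 breaks; those are the two events that turn `C[c:1]1[cH:5][n:7][cH:3][n:2]1O` into `C/[C:1]([CH:5]1[N:7]=[CH:3]1)=[N:2]\O`. Read the reactant as drawn: a ring of five atoms in which N2 carries the hydroxy group, C1 carries the methyl group, and C3 stands between N2 and N7. In the product, C3, C5 and N7 make up a ring of three atoms, and C1 now stands outside that ring, joined to it through C5. The drawing also shows that N2-C1 rises to a double bond, so N2 with its hydroxy group ends as part of an oxime unit. At the saddle point the reacting atoms form a ring of four atoms.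

All structures along this path, the saddle point and the minima on both sides of it, were optimised at B3LYP-D3(BJ)/def2-SVP. The other levels were then applied as single points on those structures. That leaves several things open. How high is the climb from the reactant? What does each of the other levels make of it? Does the product lie above or below the reactant, and by what amount?

A convention comes before any energy: unless something else is named, an energy here is an electronic energy at B3LYP-D3(BJ)/def2-SVP in the gas phase, and a barrier is counted from the minimum at the reactant end of the path. For the climb itself the optimisation level yields a 99.1 kcal/mol barrier in electronic energy above the minimum at the reactant end of the path at B3LYP-D3(BJ)/def2-SVP in the gas phase. Now take the other levels one after another, beginning with the one whose name is closest. With the dispersion term left out, the result is a 99.1 kcal/mol barrier in electronic energy above the minimum at the reactant end of the path at B3LYP/def2-SVP//B3LYP-D3(BJ)/def2-SVP in the gas phase. Next in line stands a 98.5 kcal/mol barrier in electronic energy above the minimum at the reactant end of the path at M06-2X/def2-TZVP//B3LYP-D3(BJ)/def2-SVP in the gas phase. The fourth value is a 97.1 kcal/mol barrier in electronic energy above the minimum at the reactant end of the path at ωB97M-V/def2-TZVP//B3LYP-D3(BJ)/def2-SVP in the gas phase.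

The reaction energies deserve a paragraph of their own. From reactant minimum to product minimum the calculation finds a 53.2 kcal/mol reaction energy in electronic energy between the minima at the two ends of the path at B3LYP-D3(BJ)/def2-SVP in the gas phase. Beside it comes a 52.9 kcal/mol reaction energy in electronic energy between the minima at the two ends of the path at B3LYP/def2-SVP//B3LYP-D3(BJ)/def2-SVP in the gas phase. Then there is a 49.2 kcal/mol reaction energy in electronic energy between the minima at the two ends of the path at M06-2X/def2-TZVP//B3LYP-D3(BJ)/def2-SVP in the gas phase. Closing this series is a 49.3 kcal/mol reaction energy in electronic energy between the minima at the two ends of the path at ωB97M-V/def2-TZVP//B3LYP-D3(BJ)/def2-SVP in the gas phase.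

Now to your actual question, the shifts of the barrier against the level of the geometries, in the same order of levels. Going from B3LYP-D3(BJ)/def2-SVP to B3LYP/def2-SVP//B3LYP-D3(BJ)/def2-SVP, in electronic energy in the gas phase, moves the barrier, counted from the minimum at the reactant end of the path, by 0.1 kcal/mol, which counts as about the same. Going from B3LYP-D3(BJ)/def2-SVP to M06-2X/def2-TZVP//B3LYP-D3(BJ)/def2-SVP, in electronic energy in the gas phase, moves the barrier, counted from the minimum at the reactant end of the path, by 0.6 kcal/mol, which counts as about the same. Going from B3LYP-D3(BJ)/def2-SVP to ωB97M-V/def2-TZVP//B3LYP-D3(BJ)/def2-SVP, in electronic energy in the gas phase, lowers the barrier, counted from the minimum at the reactant end of the path, by 2.0 kcal/mol.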